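What do the drawn structures say before any energy is known? In `c1coc([C:2]([CH2:6][O:5][CH:1]=[CH2:4])=[CH2:3])n1` the oxygen O5 joins a vinyl group, C1 and C4, to the methylene C6. C6 hangs on C2, and C2 carries both the terminal methylene C3 and an oxazole ring. The product is `c1coc([C:2](=[CH2:6])[CH2:3][CH2:4][CH:1]=[O:5])n1`. C4-C3 forms and O5-C6 breaks. C1-O5 rises to a double bond, and so an aldehyde appears. C6-C2 rises to a double bond, while C2-C3 drops to a single bond and C4-C1 drops to a single bond. At the transition state the reacting atoms form a ring of six atoms, in the boat shape.

How high should this be? The forecaster reasoned that the oxazole ring on C2 would steady the transition state and pull the barrier below that of the unsubstituted ether. It expected the boat shape to cost something beyond the chair, and it expected that penalty to outweigh the help. For the reaction energy the forecaster argued that the oxazole ring would stay conjugated with a double bond on both sides and should give no bias. It expected the gain of the carbonyl group to be the driving force.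

A number needs a convention, and here barriers are counted from the reactant at its lowest located minimum; unless something else is named they are given in electronic energy, in the gas phase, at ωB97M-V/def2-TZVP//B3LYP-D3(BJ)/def2-SVP. For the saddle point the calculation finds a barrier of 36.5 kcal/mol in electronic energy above the reactant at its lowest located minimum at ωB97M-V/def2-TZVP//B3LYP-D3(BJ)/def2-SVP in the gas phase. On the height, the blind forecast of 33.0 kcal/mol for the barrier in electronic energy above the reactant at its lowest located minimum at ωB97M-V/def2-TZVP//B3LYP-D3(BJ)/def2-SVP in the gas phase came out 3.5 kcal/mol too low. The blind forecast of -18.0 kcal/mol for the reaction energy in electronic energy between the separate, relaxed molecules of the two sides at ωB97M-V/def2-TZVP//B3LYP-D3(BJ)/def2-SVP in the gas phase came out 0.3 kcal/mol too high, which counts as a hit.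

Which other numbers may be called the barrier of this same saddle point? Vibrations come next: going from electronic energy to electronic energy with zero-point energy at B3LYP-D3(BJ)/def2-SVP in the gas phase lowers the barrier, counted from the reactant at its lowest located minimum, by 1.4 kcal/mol. With the thermal terms, going from electronic energy to enthalpy at B3LYP-D3(BJ)/def2-SVP in the gas phase lowers the barrier, counted from the reactant at its lowest located minimum, by 1.8 kcal/mol. The next kind is free energy, where the computed value is a barrier of 35.7 kcal/mol in free energy (harmonic, 1 atm) above the reactant at its lowest located minimum at ωB97M-V/def2-TZVP//B3LYP-D3(BJ)/def2-SVP in the gas phase. How are soft vibrations to be handled? After Grimme, each vibration's entropy lies between that of a harmonic oscillator and that of a free rotor, closer to the rotor the softer the vibration, while zero-point energy and enthalpy stay harmonic. That treatment yields a barrier of 35.6 kcal/mol in free energy (low modes after Grimme, 1 atm) above the reactant at its lowest located minimum at ωB97M-V/def2-TZVP//B3LYP-D3(BJ)/def2-SVP in the gas phase. What remains to be asked is the standard state, and there the optimised structures give a barrier of 35.6 kcal/mol in free energy (low modes after Grimme, 1 M) above the reactant at its lowest located minimum at ωB97M-V/def2-TZVP//B3LYP-D3(BJ)/def2-SVP in the gas phase.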